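Let us begin at the reactant end of the path, before any bond has started to change, and take the step as drawn: `C[n:1]1[n:7][n:4][c:3](-c2ccc(-c3ccccc3F)cc2)[n:5]1>>C[N-:1][N+:5]#[C:3]c1ccc(-c2ccccc2F)cc1.[N:7]#[N:4]`. The step drawn here, read from left to right, is a loss of dinitrogen from a 2,5-disubstituted tetrazole to a nitrile imine.

What do you have at this end? One neutral molecule, `C[n:1]1[n:7][n:4][c:3](-c2ccc(-c3ccccc3F)cc2)[n:5]1`. Walk round its ring with me: N1 is bonded to N7, N7 to N4, N4 to C3, C3 to N5, and N5 back to N1. That makes a five-membered ring of four nitrogens and one carbon. What sits on it? Two groups. N1 carries a methyl group. C3 carries an aryl group: a benzene ring joined to C3, which bears at its para position a second benzene ring, and this second ring has a fluorine on the carbon ortho to the link between the two rings. N7, N4 and N5 carry no substituent at all.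

Now look across to the other end. What stands there? Two molecules: `[N:7]#[N:4]`, dinitrogen, made up of N7 and N4, and the nitrile imine `C[N-:1][N+:5]#[C:3]c1ccc(-c2ccccc2F)cc1`.

Which bonds have to go? Two bonds break: C3-N4 and N1-N7. Each of them joins one atom of the N7-N4 pair to the rest of the ring. So the methyl group sits directly on an atom of one breaking bond, N1, and the aryl group directly on an atom of the other, C3. With both bonds gone, the N7-N4 pair leaves as a molecule of its own, drawn with a triple bond. What stays behind is an open chain: the methyl group on N1, N1 bonded to N5, N5 joined to C3 by a triple bond as drawn, and the aryl group on C3. N1 now bears a formal negative charge and N5 a formal positive one.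

Does any link appear between atoms that were apart in the ring? No. C3-N5 and N7-N4 join atoms that were already neighbours at the reactant end. The methyl group and the aryl group appear unchanged in the product.

So how far have the two breaking bonds come when the path crosses its saddle point, and where does this step stand among its kind?

At B3LYP-D3(BJ)/def2-SVP in the gas phase: electronic energies, counted from the minimum at the reactant end of the path; a bond's progress is the share made of its change in Wiberg bond order between the path's two ends. This step's barrier is 43.9 kcal/mol and its reaction energy +25.3 kcal/mol. The saddle point in numbers: C3-N4 1.83 Å (bond order 0.50) and N1-N7 2.15 Å (bond order 0.33). On the mean the two breaking bonds have come 69% of their way at the saddle point; the 74 steps of its class computed alike show a median of 68%, eight of ten between 67% and 71%: this step lies inside that span. Halved at the median of their reaction energies, +20.4 kcal/mol, these steps show a median of 68% at the saddle points of the less uphill half and of 69% in the other half: within a point of each other: in this class the two halves do not part; this step is of the more uphill half. Its class beside two others computed alike, in the order of their median reaction energies; each gives that median and the median of how far the bonds have come at the saddle points: 120 steps of the kind an epoxidation of an alkene by a peracid (the Prilezhaev reaction): -52.6 kcal/mol, 28%; 614 steps of the kind a hetero-Diels-Alder reaction of a diene with a heterodienophile: -15.4 kcal/mol, 43%; this step's own class, 74 steps: +20.4 kcal/mol, 68%. A next step of this step's class has 3 points to allow for around the class's median: eight of ten or more of its steps keep within that.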